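Structures as drawn, to keep in front of me: `COC(=O)C[C:9]#[N+:2][S-:7].C1CC1[CH:6]=[CH2:5]>>COC(=O)C[C:9]1=[N:2][S:7][CH2:5][C@@H:6]1C1CC1`. C9 carries a methylene that leads on to the methyl ester group, N2 sits between C9 and S7, and S7 is the formally negative end. On the alkene, C6 bears the cyclopropyl ring and C5 is a bare methylene end.

As drawn, from left to right, this step is a 1,3-dipolar cycloaddition of a nitrile sulfide to an alkene.

C9-C6 and S7-C5 form, C9-N2 drops to a double bond, and C6-C5 drops to a single bond. The drawn product has a five-membered ring.

What one might guess from this alone is worth writing down. The forecaster reasoned that a nitrile sulfide was a high-energy, weakly bound dipole with a very polarizable sulfur end. It expected the barrier to be lower than for the analogous oxygen dipole. The forecaster reasoned that the unstable dipole would be consumed into a closed ring. The forecaster judged that weaker carbon-sulfur bonds would leave the reaction less exothermic than its oxygen analogue.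

Convention for these notes: energies are given in electronic energy at ωB97M-V/def2-TZVP//B3LYP-D3(BJ)/def2-SVP in the gas phase, unless something else is named, and a barrier is counted from the separated molecules. The step faces a barrier in electronic energy above the separated molecules at ωB97M-V/def2-TZVP//B3LYP-D3(BJ)/def2-SVP in the gas phase that comes to 8.7 kcal/mol. The blind forecast of 11.0 kcal/mol for the barrier in electronic energy above the separated molecules at ωB97M-V/def2-TZVP//B3LYP-D3(BJ)/def2-SVP in the gas phase lies 2.3 kcal/mol over the calculated value.

Now the same saddle point, one kind of energy at a time. Zero-point energy comes in with a barrier in electronic energy with zero-point energy above the separated molecules at ωB97M-V/def2-TZVP//B3LYP-D3(BJ)/def2-SVP in the gas phase that comes to 9.7 kcal/mol. Enthalpy gives a barrier in enthalpy above the separated molecules at ωB97M-V/def2-TZVP//B3LYP-D3(BJ)/def2-SVP in the gas phase that comes to 9.2 kcal/mol. Free energy gives a barrier in free energy (harmonic, 1 atm) above the separated molecules at ωB97M-V/def2-TZVP//B3LYP-D3(BJ)/def2-SVP in the gas phase that comes to 23.5 kcal/mol.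

Grimme's treatment of low modes gives each vibration an entropy between that of a harmonic oscillator and that of a free rotor, closer to the rotor the softer the vibration, while zero-point energy and enthalpy stay harmonic. That treatment gives a barrier in free energy (low modes after Grimme, 1 atm) above the separated molecules at ωB97M-V/def2-TZVP//B3LYP-D3(BJ)/def2-SVP in the gas phase that comes to 23.8 kcal/mol. The other standard state brings a barrier in free energy (harmonic, 1 M) above the separated molecules at ωB97M-V/def2-TZVP//B3LYP-D3(BJ)/def2-SVP in the gas phase that comes to 21.6 kcal/mol. Its low-mode partner is a barrier in free energy (low modes after Grimme, 1 M) above the separated molecules at ωB97M-V/def2-TZVP//B3LYP-D3(BJ)/def2-SVP in the gas phase that comes to 21.9 kcal/mol.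

Next question: where does the count start? The two partners form a complex at the reactant end of the path, and from that minimum the calculation has a barrier in electronic energy above the complex of the two partners at ωB97M-V/def2-TZVP//B3LYP-D3(BJ)/def2-SVP in the gas phase that comes to 15.4 kcal/mol. The same start in free energy gives a barrier in free energy (harmonic, 1 M) above the complex of the two partners at ωB97M-V/def2-TZVP//B3LYP-D3(BJ)/def2-SVP in the gas phase that comes to 18.2 kcal/mol. With the low-mode treatment there is a barrier in free energy (low modes after Grimme, 1 M) above the complex of the two partners at ωB97M-V/def2-TZVP//B3LYP-D3(BJ)/def2-SVP in the gas phase that comes to 17.1 kcal/mol. Counted from the complex of the two partners the barrier in electronic energy at B3LYP-D3(BJ)/def2-SVP in the gas phase is 8.6 kcal/mol higher than counted from the separated molecules. Keep basis-set superposition in mind: with a double-zeta basis, partners that sit close use each other's basis functions, so the complex and the saddle point both come out a few kcal/mol too low relative to the separated molecules.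

Last, where the step leads. The path ends with a reaction energy of -47.2 kcal/mol in electronic energy between the minima at the two ends of the path at ωB97M-V/def2-TZVP//B3LYP-D3(BJ)/def2-SVP in the gas phase. The geometry level has a reaction energy of -37.9 kcal/mol in electronic energy between the minima at the two ends of the path at B3LYP-D3(BJ)/def2-SVP in the gas phase. The two sides show a reaction energy of -54.8 kcal/mol in electronic energy between the separate, relaxed molecules of the two sides at ωB97M-V/def2-TZVP//B3LYP-D3(BJ)/def2-SVP in the gas phase. The blind forecast of -42.0 kcal/mol for the reaction energy in electronic energy between the separate, relaxed molecules of the two sides at ωB97M-V/def2-TZVP//B3LYP-D3(BJ)/def2-SVP in the gas phase lies 12.8 kcal/mol over the calculated value.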